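A: The forecaster's first thought went to the radical in `O=C(N/N=C1\C(=O)Nc2c1cc([N+]([O-])=O)cc2)CO[c:6]1[cH:1][c:7]2c(cc1)ccc(=O)o2.[C:9](F)(F)F>>o1[c:7]2[C@H:1]([C:6](OCC(N/N=C3\C(=O)Nc4c3cc(cc4)[N+]([O-])=O)=O)C=Cc2ccc1=O)[C:9](F)(F)F`. The forecaster judged the trifluoromethyl radical to be strongly electrophilic and reactive.

B: What kind of step is this, as drawn?

A: In kind, the step is an addition of a small carbon radical to a ring carbon of a six-membered aromatic ring.

B: Which atoms take part?

A: C6 bears the ether oxygen, C7 bears the ring oxygen, and C1 lies between them with its hydrogen. C1-C9 forms, while C6-C1 and C7-C1 each drop to a single bond in the product.

B: How did the forecaster read that position?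

A: The forecaster reasoned that C1 would be the most electron-rich kind of position on this ring. A polar match with the electrophilic radical should lower the barrier relative to a plain benzene ring. The oxygen lone pair next to C6 should also help the spin landing there.

B: What would work against that?

A: The forecaster thought the lactone carbonyl would withdraw some density. It judged that the remote nitro-bearing part would matter little.

B: And the shape of the transition state?

A: A strong new carbon-carbon bond should make the step clearly exothermic. The forecaster inferred an early transition state from that, with C1-C9 long.

B: Did the size of the substrate enter?

A: The forecaster argued that dispersion and polarization would attract the radical to this large substrate. It concluded with one figure for the barrier and one for C1-C9 at the transition state.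

B: Now the calculation. What are its terms?

A: For the numbers, the measure is gas-phase electronic energy, from the separate molecules. Energies and coordinates were taken from OrbMol v2, a neural network potential.

B: How large is the barrier?

A: The calculation finds a 3.2 kcal/mol barrier. The blind guess of 3.0 kcal/mol for the barrier was 0.2 kcal/mol too low. The path was followed from one initial conformer.

B: And the energy of the whole step?

A: The two sides are separated by a -22.4 kcal/mol reaction energy between the separated, relaxed molecules of both sides.

B: What do the ring bonds look like?

A: The ring carries C6-C1 measuring 1.39 Å in the path's first minimum and C7-C1 at 1.38 Å in the path's first minimum. The saddle point has a C6-C1 separation of 1.42 Å at the saddle and C7-C1 at 1.41 Å at the transition state. Then come C6-C1 at 1.50 Å at the product end and C7-C1 at 1.50 Å at the end of the path.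

B: And the new bond?

A: The optimised structures have a C1-C9 distance of 1.54 Å at the path's product end and C1-C9 at 2.19 Å in the transition structure. The forecast of 2.35 Å for C1-C9 was 0.16 Å too long. The potential approximates ωB97M-V with def2-TZVPD. The energy of the separated reactants was raised by four tenths of a kcal/mol, to agree with DFT on similar steps.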